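Read from the drawn structures, the azide `C[N:8]=[N+:4]=[N-:9]` carries its methyl group on N8, with N4 in the middle and N9 as the free end. In the alkene `[CH2:1]=[C:2](CC)C(=O)OC`, C2 bears both an ethyl group and a methyl ester group, while C1 is a plain methylene end. Two bonds form, N8-C2 and N9-C1, and C2-C1 and N8-N4 each drop to a single bond. The product `CC[C@@:2]1(C(=O)OC)[CH2:1][N:9]=[N:4][N:8]1C` is a ring of five atoms in which C2 has four non-hydrogen neighbours.

The forecaster reasoned that the ester group draws density out of the alkene and should ease the addition against a plain alkene. It reasoned further that this pairing sets the methyl-bearing nitrogen on the carbon that already carries two groups, so that the polarisation of the alkene would help that bond only slightly. The forecaster concluded that the barrier should lie above that of a simple acrylate. For the reaction energy, the forecaster argued that trading pi bonds for two sigma bonds should release energy, and it thought the fully substituted carbon, the lost conjugation of the ester and the partly saturated ring would trim the gain.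

Before any energy, the convention: what follows is electronic energy at ωB97M-V/def2-TZVP on geometries from B3LYP-D3(BJ)/def2-SVP in the gas phase wherever nothing else is named, with each barrier counted from the separated molecules. For this saddle point the calculation gives a barrier in electronic energy above the separated molecules at ωB97M-V/def2-TZVP//B3LYP-D3(BJ)/def2-SVP in the gas phase that comes to 16.6 kcal/mol. The blind forecast of 21.5 kcal/mol for the barrier in electronic energy above the separated molecules at ωB97M-V/def2-TZVP//B3LYP-D3(BJ)/def2-SVP in the gas phase lies 4.9 kcal/mol over the calculated value. The product side is described by a reaction energy in electronic energy between the separate, relaxed molecules of the two sides at ωB97M-V/def2-TZVP//B3LYP-D3(BJ)/def2-SVP in the gas phase that comes to -28.8 kcal/mol. On that quantity, the blind forecast of -29.0 kcal/mol for the reaction energy in electronic energy between the separate, relaxed molecules of the two sides at ωB97M-V/def2-TZVP//B3LYP-D3(BJ)/def2-SVP in the gas phase lies 0.2 kcal/mol under the calculated value and counts as a hit.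

The same saddle point can be referred to another starting point. The two partners form a complex, and from it one finds a barrier in electronic energy above the complex of the two partners at ωB97M-V/def2-TZVP//B3LYP-D3(BJ)/def2-SVP in the gas phase that comes to 21.1 kcal/mol. At the level of the geometries themselves, counted from the complex of the two partners the barrier in electronic energy at B3LYP-D3(BJ)/def2-SVP in the gas phase is 6.6 kcal/mol higher than counted from the separated molecules. One caution: in a basis of this size each partner borrows the other's basis functions once the two are close, which lowers the complex and the transition state by a few kcal/mol against the separated molecules (basis-set superposition).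

Next comes the level of theory, with the structures left untouched: on the geometries optimised at B3LYP-D3(BJ)/def2-SVP, the saddle point's and those of the minima on both sides, the barrier in electronic energy above the separated molecules in the gas phase comes to 10.5 kcal/mol at B3LYP-D3(BJ)/def2-SVP, 18.0 kcal/mol at B3LYP/6-31G(d), 9.7 kcal/mol at B3LYP-D3(BJ)/6-31G(d), 19.0 kcal/mol at ωB97X-D/def2-TZVP and 16.6 kcal/mol at ωB97M-V/def2-TZVP. Against the geometry's own level, going from B3LYP-D3(BJ)/def2-SVP to B3LYP/6-31G(d)//B3LYP-D3(BJ)/def2-SVP, in electronic energy in the gas phase, raises the barrier, counted from the separated molecules, by 7.5 kcal/mol, and going from B3LYP-D3(BJ)/def2-SVP to ωB97X-D/def2-TZVP//B3LYP-D3(BJ)/def2-SVP, in electronic energy in the gas phase, raises the barrier, counted from the separated molecules, by 8.5 kcal/mol. With the dispersion-corrected variant in the other small basis, going from B3LYP-D3(BJ)/def2-SVP to B3LYP-D3(BJ)/6-31G(d)//B3LYP-D3(BJ)/def2-SVP, in electronic energy in the gas phase, moves the barrier, counted from the separated molecules, by 0.8 kcal/mol, which counts as about the same.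

The continuum media come at the end. For acetonitrile, going from the gas phase to a conductor-like polarizable continuum model of acetonitrile at B3LYP-D3(BJ)/def2-SVP, in electronic energy, raises the barrier, counted from the separated molecules, by 1.5 kcal/mol, whereas going from the gas phase to the SMD (solvation model based on density) continuum model of acetonitrile at B3LYP-D3(BJ)/def2-SVP, in electronic energy, moves the barrier, counted from the separated molecules, by 0.1 kcal/mol, which counts as about the same. For toluene, going from the gas phase to a conductor-like polarizable continuum model of toluene at B3LYP-D3(BJ)/def2-SVP, in electronic energy, moves the barrier, counted from the separated molecules, by 0.9 kcal/mol, which counts as about the same, and going from the gas phase to the SMD (solvation model based on density) continuum model of toluene at B3LYP-D3(BJ)/def2-SVP, in electronic energy, moves the barrier, counted from the separated molecules, by 0.5 kcal/mol, which counts as about the same.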